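Question: in the ring opening drawn as `O[CH2:7][c:3]1[n:9][cH:8][nH:5][n:2]1>>O[CH2:7][N:2]=[C:3]=[N:9][CH:8]=[NH:5]`, which ring nitrogen, if any, is most negative at the transition state of the three places, for instance the one lying between the two ring carbons?

Answer. The reactant is a five-membered ring of two carbons and three nitrogens that bears a hydroxymethyl group on one carbon. The product is an open chain in which that group sits on nitrogen. C7-N2 forms; C7-C3 and N2-N5 break.

The IAO charges on the labelled atoms, at B3LYP-D3(BJ)/def2-SVP, in e, each at the reactant end of the path, at the transition state and at the product end: C7 -0.04, 0.03, 0.09; C3 0.18, 0.30, 0.39; N9 -0.34, -0.45, -0.33; C8 0.05, 0.15, 0.16; N5 -0.12, -0.48, -0.48; N2 -0.28, -0.21, -0.28.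

N9 is the ring nitrogen between the two ring carbons, and in the calculation N9 is more negative at the transition state than at either end of the path: by 0.11 e than at the reactant end, by 0.12 e than at the product end. N5 is the ring nitrogen that bears hydrogen, the imine end of the open chain, and the largest shift toward negative charge among the labelled atoms on the way to the transition state is N5's: 0.36 e. C3 is the ring carbon that holds the hydroxymethyl group in the reactant and stands between two double bonds to nitrogen in the product; among the labelled atoms C3 has become more positive by 0.12 e on the way to the transition state, more than any other.

Once more in the order reactant end of the path, transition state, product end, the bonds that change have these Wiberg orders (IAO basis, at B3LYP-D3(BJ)/def2-SVP): C7-N2 0.01, 0.27, 0.92; C7-C3 1.00, 0.55, 0.02; N2-N5 1.18, 0.17, 0.03; C3-N9 1.31, 1.44, 1.75; C3-N2 1.53, 1.87, 2.05; C8-N9 1.53, 1.14, 1.10; N5-C8 1.30, 1.80, 1.85.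

N2-N5 is the bond between the two neighbouring ring nitrogens, and C7-N2 joins the methylene carbon to one of them; of the bonds that form or break, N2-N5, which breaks, has come furthest at the transition state, 88% of its change in bond order, and C7-N2, which forms, least, 28%.

Reactant end of the path, transition state, product end: in that order, the sum of the Wiberg orders of the changing bonds that end at one atom: N9 (C3-N9 and C8-N9): 2.84, 2.58, 2.85, the transition state's the lowest of the three; N5 (N2-N5 and N5-C8): 2.48, 1.97, 1.88, the transition state's neither the lowest nor the highest of the three by as much as 0.10; C3 (C7-C3, C3-N9 and C3-N2): 3.84, 3.86, 3.82, all three within 0.10 of each other.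

Where a labelled atom with two or more changing bonds is more negative at the transition state than at either end of the path, the sum of these bonds' orders is lowest at the transition state, by 0.10 or more against both ends, in 95 of every 100 such atoms in the steps computed for this set as this one was, neither lowest nor highest by that much in 5, and highest in 0; N9 belongs to the 95 with the lowest sum at the transition state.

For the migration of the hydroxymethyl group with the opening of the ring, the computed path has a barrier of 82.2 kcal/mol in electronic energy above the minimum at the reactant end of the path at ωB97M-V/def2-TZVP//B3LYP-D3(BJ)/def2-SVP in the gas phase.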